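`O=[C:8]1[CH2:7][CH:6]=[CH:2][C@H:4](c2ccc(C(F)(F)F)cc2)[O:5]1>>O=[C:8]=[O:5].FC(F)(F)c1ccc(/[CH:4]=[CH:2]\[CH:6]=[CH2:7])cc1`

`O=[C:8]1[CH2:7][CH:6]=[CH:2][C@@H:4](c2c(F)c(F)c(F)c(F)c2F)[O:5]1>>O=[C:8]=[O:5].Fc1c(F)c(F)c(/[CH:4]=[CH:2]\[CH:6]=[CH2:7])c(F)c1F`

Each of the two reactions drawn here, read from left to right, is a retro-hetero-Diels-Alder loss of carbon dioxide from a 3,6-dihydro-2-pyranone to a diene.

Handedness aside, the single change between the two structures is the aryl group on C4: the 4-(trifluoromethyl)phenyl member carries a benzene ring with a trifluoromethyl group opposite the point of attachment, and the pentafluorophenyl member carries a benzene ring with fluorine on all five remaining ring carbons. Everything else in the drawings is common to both, except that the reactants are drawn with opposite configurations at C4, which does not affect the barriers. Each reactant is a six-membered cyclic ester with one ring oxygen and one carbon-carbon double bond. Going round the ring, the carbonyl carbon C8 is bonded to the methylene carbon C7, C7 to C6, C6 by a double bond to C2, C2 to C4, and C4 to the ring oxygen O5, which closes back onto C8. C4 bears one hydrogen besides the aryl group.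

In both reactions, two bonds break: C7-C8 and C4-O5. No new connection joins atoms that were apart. C7-C6 rises to a double bond, C2-C4 rises to a double bond, O5-C8 rises to a double bond, and C6-C2 drops to a single bond. C4 loses its bond to O5, so the changed group sits directly on a reacting atom. The products are carbon dioxide, built from C8, O5 and the carbonyl oxygen, and a diene with the carbon chain C7, C6, C2, C4, which ends in a methylene group at C7 and keeps the aryl group on C4.

Both levels are asked on one set of geometries, optimised at B3LYP-D3(BJ)/def2-SVP; both members' barriers are counted from the reactant at its lowest located minimum; the barriers are told in electronic energy, in the gas phase; two barriers that lie 1.0 kcal/mol or less apart count as too close to call. The 4-(trifluoromethyl)phenyl member comes to a barrier of 39.2 kcal/mol at B3LYP/def2-SVP, the pentafluorophenyl member to one of 42.1 kcal/mol; between the two lies a gap of 2.9 kcal/mol, the 4-(trifluoromethyl)phenyl member being the lower. At B3LYP-D3(BJ)/def2-SVP the barrier is 38.0 kcal/mol for the 4-(trifluoromethyl)phenyl member and 40.7 kcal/mol for the pentafluorophenyl member, a gap of 2.7 kcal/mol with the 4-(trifluoromethyl)phenyl member as the lower. From B3LYP/def2-SVP to B3LYP-D3(BJ)/def2-SVP the 4-(trifluoromethyl)phenyl member's barrier moves by -1.2 kcal/mol and the pentafluorophenyl member's by -1.4 kcal/mol; the gap, the pentafluorophenyl member's barrier less the 4-(trifluoromethyl)phenyl member's, goes from +2.9 kcal/mol to +2.7 kcal/mol: a move of 0.2 kcal/mol. Across 387 counted pairs of 306 reactions in this class, a barrier's move has a median size of 0.9 kcal/mol, a gap's move one of 0.4 kcal/mol, and eight of ten gaps move by no more than 1.0 kcal/mol; counted over the 253 pairs whose gap is called at B3LYP/def2-SVP: the same order at B3LYP-D3(BJ)/def2-SVP in 236, the other order in none, too close to call in 17; this pair is among those counted. For a further pair of this class, the gap at B3LYP/def2-SVP carries over to B3LYP-D3(BJ)/def2-SVP as it is, within 1.0 kcal/mol in eight cases of ten; a barrier by itself moves by 0.9 kcal/mol in the median, at least twice as far as a gap (0.4 kcal/mol); these numbers leave aside how near either level comes to the truth. This pair's own move of the gap, 0.2 kcal/mol, lies within the 1.0 kcal/mol of eight in ten; the 4-(trifluoromethyl)phenyl member has the lower barrier at B3LYP/def2-SVP and at B3LYP-D3(BJ)/def2-SVP alike: the order holds.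

How often such an estimate holds was counted on some computed cases of the class; for further cases it may hold less often.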